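I start with the drawing: `C=C[N:4]=[N+:7]=[N-:1].C[C:2]#[C:9]C(F)F>>C=C[n:4]1[n:7][n:1][c:9](C(F)F)[c:2]1C`. The azide carries a vinyl group on N4. The alkyne carries a methyl group on C2 and a difluoromethyl group on C9. In the other member the alkyne is `C[C:2]#[C:9]c1cccnc1`, with a 3-pyridyl group on C9 and everything else unchanged. Two bonds form, N4-C2 and N1-C9, and the product holds a ring of five atoms. So the one change sits directly on an atom that gains a bond. I commit to that as the place to watch.

Before any number, here is what a forecaster would say from the structures alone. The forecaster reasoned that the 3-pyridyl ring would spread the partial charge at C9 through conjugation. It reasoned that the difluoromethyl group would pull only inductively and would give no such help to the forming bond. It thought the ring would also stabilize the starting alkyne, and it expected that to cancel part of the help. The forecaster expected the 3-pyridyl member to have the lower barrier, and it guessed a small gap.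

The level here is ωB97M-V/def2-TZVP//B3LYP-D3(BJ)/def2-SVP in the gas phase and the kind of energy electronic energy, save where another is named; a barrier is measured from the complex of the two partners. The blind forecast that the 3-pyridyl member would have the lower barrier does not hold: the barrier in electronic energy above the complex of the two partners at ωB97M-V/def2-TZVP//B3LYP-D3(BJ)/def2-SVP in the gas phase for the difluoromethyl member, 23.4 kcal/mol, is lower than that for the 3-pyridyl member, 26.7 kcal/mol.

I want the size of the effect now. The barrier in electronic energy above the complex of the two partners at ωB97M-V/def2-TZVP//B3LYP-D3(BJ)/def2-SVP in the gas phase of the 3-pyridyl member lies 3.3 kcal/mol above that of the difluoromethyl member. The blind forecast of 1.5 kcal/mol for the gap by which the 3-pyridyl member would lie below the other, both barriers taken in electronic energy above the complex of the two partners at ωB97M-V/def2-TZVP//B3LYP-D3(BJ)/def2-SVP in the gas phase, came out 4.8 kcal/mol too large.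

I turn to the two saddle points. The varied group stands on C9. The bond to ask about now is N1-C9. N1-C9 at the transition state of the 3-pyridyl member, 2.18 Å, is longer than that bond at the transition state of the difluoromethyl member, 2.14 Å. Next comes N4-C2, and with it the question of how far each bond has come. Bond orders are Wiberg bond orders in the IAO basis, at B3LYP-D3(BJ)/def2-SVP. The two members are about the same in the N4-C2 distance, the share of its change in bond order that N4-C2 has made and the share of its change in bond order that N1-C9 has made, all at the transition state.

Inside each member I set the two new bonds side by side. N1-C9 at the transition state of the difluoromethyl member, 2.14 Å, is shorter than N4-C2, 2.25 Å, and N1-C9 at the transition state of the 3-pyridyl member, 2.18 Å, is shorter than N4-C2, 2.23 Å. Progress is the other measure. At the transition state of the difluoromethyl member, N1-C9 and N4-C2 are about equally far along. At the transition state of the 3-pyridyl member, N1-C9 and N4-C2 are about equally far along.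

Where does each saddle point stand on its path? The transition state is early in both members.

Now the end of the path. The reaction energy in electronic energy between the minima at the two ends of the path at ωB97M-V/def2-TZVP//B3LYP-D3(BJ)/def2-SVP in the gas phase for the difluoromethyl member, -71.0 kcal/mol, is lower than that for the 3-pyridyl member, -65.9 kcal/mol.

Last, I look at the barriers once more. The difluoromethyl member shows a barrier for the difluoromethyl member of 18.6 kcal/mol in electronic energy above the complex of the two partners at B3LYP-D3(BJ)/def2-SVP in the gas phase. The 3-pyridyl member shows a barrier for the 3-pyridyl member of 22.1 kcal/mol in electronic energy above the complex of the two partners at B3LYP-D3(BJ)/def2-SVP in the gas phase.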